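Which bonds change in this step? Take the drawing: `CC1(C)C[C@@H](c2cccc[n+]2[O-])c2cc(C#N)ccc2[C:6]1=[O:2].[RuH2:4]<-1<-2(<-[C-]#[O+])<-[P](C)(CC[NH:1]2CC[P]1(C)C)C>>CC1(C)C[C@@H](c2cccc[n+]2[O-])c2cc(C#N)ccc2[C@@H:6]1[O-:2].[RuH+:4]<-1<-2(<-[NH:1](CC[P]2(C)C)CC[P]1(C)C)<-[C-]#[O+]`. In the drawing C6-H4 forms, and Ru4-H4 breaks. The step is a hydride transfer from ruthenium to a carbonyl carbon, which gives an ion pair. Arrows in the drawing mark ligands that give both electrons of the bond. The source of both geometries and energies is OrbMol v2, which is a neural network potential. In the starting complex Ru4 holds carbon monoxide and an amine pincer with two dimethylphosphino arms. Ru4 also holds H4 and a second hydride, and N1 holds H1. In the ketone partner, C6 carries O2 in a six-membered ring; that ring is fused to a benzene ring bearing a nitrile, has a carbon with two methyl groups bonded to C6, and carries a pyridine oxide. At the start the two molecules make up a single complex.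

The forecaster was given the drawing, the kind of step, the method and a note on the starting form, but no number. The forecaster judged H4 strongly hydridic, pushed by the other hydride and the electron-rich dimethylphosphino arms, with only the single carbon monoxide withdrawing density. It reasoned that H1 would steer the ketone into place through its contact with O2, a contact that would strengthen as charge built on oxygen and pay for much of the charge separation. The forecaster then weighed the hindered ketone, whose two methyls hampered approach to the metal fragment and the pyramidalization of C6, although the nitrile made the carbonyl more electrophilic. It expected the electron-poor ring and the polar pyridine oxide to help stabilize the developing alkoxide through field effects. It reasoned that separating charge in the gas phase was costly and that the cation lost a strong metal hydride bond and gained an open site, yet the tight contact and electrostatic attraction held the pair together, and it called the step mildly uphill with a modest barrier. Since the step ran uphill, it expected a somewhat late saddle point, with Ru4-H4 stretched only moderately.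

Now the results. OrbMol v2 imitates ωB97M-V/def2-TZVPD, and a small network trained at that level on like steps corrected its electronic energies. Zero-point energy is not part of the electronic energies, and a hydrogen moves in this step. Gas-phase electronic energy is meant, measured from the starting minimum. The step takes a climb of 13.4 kcal/mol to the saddle point. Just one starting conformer and arrangement of the partners was followed. The guess of 11.0 kcal/mol for the barrier proved 2.4 kcal/mol too low. The second minimum sits 9.8 kcal/mol above the first, which leaves 3.6 kcal/mol for the reverse step. The forecast of 5.0 kcal/mol for the end minus the start was 4.8 kcal/mol too low.

Look next at the moving hydrogen. C6-H4 is 1.58 Å at the saddle; For C6-H4 at the transition state the guess stood at 1.50 Å, 0.08 Å too short. Ru4-H4 measures 1.81 Å in the transition state; on Ru4-H4 at the saddle the forecaster said 1.87 Å, which is 0.06 Å too long. The amine side reads this way: O2···H1 measures 1.81 Å in the transition structure, and at the transition state N1-H1 reads 1.04 Å. O2-C6 is 1.26 Å at the saddle point, and Ru4-N1 measures 2.19 Å in the transition structure. At the saddle point the angle Ru4-H4-C6 comes to 145°, and the angle N1-H1-O2 measures 152° at the saddle point.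

Finally, see how the ions sit. At the end H1 is still on N1 and holds O2, and the two ions lie together as a pair. At the end H4 still bridges to Ru4, a contact that is not drawn. Bond lengths at the start and the end are left out, as too few were checked. The remaining steps of the cycle were not computed.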